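`FC(F)(F)c1ccc([N:4]=[N+:9]=[N-:8])cc1.[CH:2]#[CH:7]`

The bonds to be made and broken all involve N4, N9, N8, C2 and C7, the labelled atoms of this reaction: `FC(F)(F)c1ccc([N:4]=[N+:9]=[N-:8])cc1.[CH:2]#[CH:7]>>FC(F)(F)c1ccc(-[n:4]2[n:9][n:8][cH:7][cH:2]2)cc1`.

The step drawn here, read from left to right, is a 1,3-dipolar cycloaddition of an azide to an alkyne.

The azide is `[N-:8]=[N+:9]=[N:4]c1ccc(C(F)(F)F)cc1`. It is a benzene ring with two groups para to each other: the trifluoromethyl group on one ring carbon and the azide chain on the opposite one. That chain is three nitrogens in a row. N4 is attached to the benzene ring, N9 is the middle atom and carries the formal plus charge, and N8 is the terminal atom and carries the formal minus charge. The alkyne is `[CH:2]#[CH:7]`, acetylene itself: two carbons, C2 and C7, joined by a triple bond, each bearing one hydrogen. No substituent sits on either carbon, so the two ends of this alkyne are alike as drawn, and swapping C2 and C7 gives the same product.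

N4-C2 forms at one end of the chain and N8-C7 forms at the other. No link between atoms is cut. C2 and C7 stay joined, though no longer by a triple bond, and N9 stays joined to both N4 and N8, each link drawn as a double bond in the azide and as a ring bond in the product. What is new in `FC(F)(F)c1ccc(-[n:4]2[cH:2][cH:7][n:8][n:9]2)cc1` is a five-membered triazole ring of N4, N9, N8, C7 and C2, with the benzene ring on N4 and one hydrogen on each of C2 and C7. The trifluoromethyl group takes no part in the bond changes.

Geometries from B3LYP-D3(BJ)/def2-SVP; on them electronic energies in the gas phase, barriers from the separated molecules.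

21.8 kcal/mol at M06-2X/def2-TZVP, 19.5 kcal/mol at ωB97M-V/def2-TZVP: this step's barrier moves by -2.3 kcal/mol between the two.

Of its class 125 steps are computed alike: for them that move has a median of -2.7 kcal/mol, and eight of ten lie between -3.2 kcal/mol and -2.3 kcal/mol: this step lies at the upper edge of that span.

The barrier at M06-2X/def2-TZVP with the class's median added came within 0.5 kcal/mol of the barrier at ωB97M-V/def2-TZVP in eight of ten or more of these steps: allow for as much on a next step of the class.

On this step itself 21.8 kcal/mol with the median added gives 19.1 kcal/mol, 0.4 kcal/mol from the 19.5 kcal/mol at ωB97M-V/def2-TZVP: within that allowance.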